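`CC[C-:10]([N+:6](C)=[CH2:3])/[CH:8]=[C:5](/C)[CH3:4]`

One bond has to be made and one broken: H4-C3 forms and H4-C4 breaks, in the step drawn as `CC[C-:10]([N+:6](C)=[CH2:3])/[CH:8]=[C:5](/C)[CH3:4]>>CC/[C:10]([N:6](C)[CH3:3])=[CH:8]/[C:5](C)=[CH2:4]`. As drawn, from left to right, this step is a [1,6] shift of hydrogen from a methyl group, cis to the dipole on the far carbon of the vinyl group, to the methylene end of a vinyl azomethine ylide, giving an N-methyl-1-aminodiene.

Start with what the drawing tells a synthetic chemist. In the reactant, N6 carries the positive charge, a methyl group and a double bond to C3, which is a methylene end. Its neighbour C10 carries the negative charge and an ethyl group, and it is joined to C8. C8 is double-bonded to C5, and C5 bears two methyl groups. One of those methyl groups is C4, and it holds H4. The chain linking the two carbons that trade the hydrogen runs C4, C5, C8, C10, N6, C3.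

Now the drawn product. It has no formal charges. C3 has become a methyl group on N6, and C4 has become a methylene end on C5. In the drawing, C4-C5 rises to a double bond and C8-C10 rises to a double bond, while C5-C8 drops to a single bond and N6-C3 drops to a single bond. The ethyl group stays on C10, which now also carries the amino group of the diene.

Throughout, unless something else is named, barriers are counted from the minimum at the reactant end of the path and given in electronic energy, in the gas phase, at B3LYP-D3(BJ)/def2-SVP. The charges are IAO charges and the bond orders are of Wiberg's kind, in the IAO basis.

Begin the path with H4, C3 and C4 in the calculation: once 4% of the stretch of the path in which the bonds change lies behind, the electronic energy at B3LYP-D3(BJ)/def2-SVP in the gas phase has come to 1.0 kcal/mol above the minimum at the reactant end of the path; H4-C3 measures 1.93 Å (bond order 0.11), H4-C4 measures 1.13 Å (0.83).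

Where does the transition state lie? The transition state is reached at 42% of the stretch of the path in which the bonds change.

How high does it stand? The climb comes out as a barrier of 3.3 kcal/mol at B3LYP-D3(BJ)/def2-SVP in the gas phase, in electronic energy, above the minimum at the reactant end of the path. Beside it stands a barrier of 5.8 kcal/mol at ωB97M-V/def2-TZVP//B3LYP-D3(BJ)/def2-SVP in the gas phase, in electronic energy, above the minimum at the reactant end of the path.

Is this transition state early or late? Early or late is judged here by the bond orders: on average the two forming and breaking bonds have come 34% of their way at the transition state (early under 40%, late over 60%), which makes it early; the place on the way, in per cent of the stretch, is a second measure.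

The path runs in one stage.

Back to H4, C3 and C4 on the far side of the transition state: once 95% of the stretch of the path in which the bonds change lies behind, the electronic energy at B3LYP-D3(BJ)/def2-SVP in the gas phase has come to 15.8 kcal/mol below the minimum at the reactant end of the path; H4-C3 measures 1.11 Å (bond order 0.88), H4-C4 measures 1.93 Å (0.06).

From the point at 95% of that stretch the energy has 6.9 kcal/mol yet to fall to the minimum at the product end of the path. The calculation gives a reaction energy of -22.7 kcal/mol at B3LYP-D3(BJ)/def2-SVP in the gas phase, in electronic energy, between the minima at the two ends of the path.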